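`FC(F)(F)[C:8]#[N+:1][S-:4].CC(C)N(C)[C:2]#[N:6]>>CC(C)N(C)[c:2]1[s:4][n:1][c:8](C(F)(F)F)[n:6]1`

`FC(F)(F)[C:8]#[N+:1][S-:4].CN(c1ccccc1)[C:2]#[N:6]>>CN(c1ccccc1)[c:2]1[s:4][n:1][c:8](C(F)(F)F)[n:6]1`

One class holds both reactions shown: taken from left to right as drawn, either one is a 1,3-dipolar cycloaddition of a nitrile sulfide to a cyano group.

One group is swapped between the two structures: the isopropyl member carries an isopropyl group where the phenyl member carries a phenyl group. Left-hand side, both members: two separate molecules. One is the nitrile sulfide, a chain S4, N1, C8 with a trifluoromethyl group on C8, a triple bond C8-N1, and formal charges on N1 (plus) and S4 (minus). The other is the cyano compound, with a triple bond N6-C2 and C2 attached to an amine nitrogen that carries a methyl group and the varied group. Right-hand side, both members: one neutral molecule with a five-membered ring. Its ring atoms in sequence are S4, N1, C8, N6, C2, and C2 closes back onto S4. New on the right are C8-N6 and S4-C2, the two bonds that form. No bond is broken as drawn, but the triple bonds C8-N1 and N6-C2 are gone: each of those atom pairs is now a ring bond. The formal charges on N1 and S4 are gone as well. The varied group stands on none of the atoms whose bonds change. On both sides it is attached to the amine nitrogen, and that nitrogen is bonded to C2, so one nitrogen stands between the group and C2.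

Which member has the lower, that is the more negative, reaction energy is said only for differences above 1.0 kcal/mol; what is compared throughout is the electronic reaction energy in the gas phase; reactants and products keep the structures optimised at B3LYP-D3(BJ)/def2-SVP, at whichever level their energy is computed; a reaction energy is, for both members, the difference between the separate, relaxed molecules of the two sides, left-hand side subtracted from right-hand side.

At M06-2X/def2-TZVP the isopropyl member shows a reaction energy of -70.4 kcal/mol, the phenyl member one of -68.7 kcal/mol; the isopropyl member's reaction energy is the lower of the two, by 1.7 kcal/mol.

At ωB97M-V/def2-TZVP, -75.4 kcal/mol is computed as the reaction energy of the isopropyl member, -74.1 kcal/mol as that of the phenyl member; the two differ by 1.3 kcal/mol, with the isopropyl member the lower.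

The difference, the phenyl member's reaction energy less the isopropyl member's, is itself a reaction energy: that of a formal exchange, the phenyl member's reaction run forwards and the isopropyl member's run backwards.

The step from M06-2X/def2-TZVP to ωB97M-V/def2-TZVP changes the reaction energy of the isopropyl member by -5.0 kcal/mol and that of the phenyl member by -5.4 kcal/mol; the difference reads +1.7 kcal/mol at M06-2X/def2-TZVP and +1.3 kcal/mol at ωB97M-V/def2-TZVP and so changes by 0.4 kcal/mol.

For this class the count runs over 40 pairs, which draw on 30 reactions: signs aside, the median is 4.7 kcal/mol for a reaction energy's shift and 0.3 kcal/mol for a difference's change, and 0.7 kcal/mol bounds the change in eight pairs out of ten; ranking is possible at M06-2X/def2-TZVP for 33 pairs: at ωB97M-V/def2-TZVP the ranking comes out the same in 32, opposite in none, too close to call in 1; that count includes this pair.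

Looking ahead to the next pair of this class, the difference at M06-2X/def2-TZVP is kept as the estimate at ωB97M-V/def2-TZVP, with 0.7 kcal/mol either way covering eight cases out of ten; the lower member stays the lower in 32 of 33 pairs that can be ranked; single reaction energies are shifted at least twice as much, 4.7 kcal/mol against 0.3 kcal/mol in the median; whether either level is right in itself, these counts do not say.

In this pair the difference changes by 0.4 kcal/mol, within the rule's 0.7 kcal/mol; the ranking is the same both times: the isopropyl member lies lower at M06-2X/def2-TZVP and at ωB97M-V/def2-TZVP.

How often such an estimate holds was counted on some computed cases of the class; for further cases it may hold less often.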